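Follow the step `Clc1ccc([CH:3]=[N+:5]=[N-:9])cc1.NC(=O)[CH:2]=[CH2:8]>>NC(=O)[C@H:2]1[C@@H:3](c2ccc(Cl)cc2)[N:5]=[N:9][CH2:8]1` from its reactant end to its product end, and state where the transition state lies and how high the barrier is.

At the reactant end stand two molecules. In `Clc1ccc([CH:3]=[N+:5]=[N-:9])cc1`, C3 bears the chlorophenyl ring and one hydrogen and is doubly bonded to N5, which carries the formal positive charge and is doubly bonded in turn to N9, which carries the formal negative charge. In `NC(=O)[CH:2]=[CH2:8]`, C2 bears the amide group and one hydrogen and is doubly bonded to C8, a methylene end.

As drawn, from left to right, this step is a 1,3-dipolar cycloaddition of a diazo compound to an alkene.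

The drawn product shows what has to happen. A new bond C3-C2 joins the two partners, and a new bond N9-C8 joins them a second time, so a ring of five atoms closes: C2, C3, N5, N9 and C8. C3-N5 drops to a single bond, and C2-C8 drops to a single bond. N5 and N9 are drawn doubly bonded on both sides of the arrow, and both formal charges are gone from the product. The amide group stays on C2 and the chlorophenyl ring stays on C3.

For the numbers along this path, what follows is electronic energy at B3LYP-D3(BJ)/def2-SVP in the gas phase wherever nothing else is named, with each barrier counted from the complex of the two partners. In the same way, by bond order is meant the Wiberg bond order in the IAO basis, by charge the IAO charge. Along the computed path, the path has a single stage.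

The bonds to look at on the climb are C3-C2 and N9-C8: at 27% of the stretch of the path in which the bonds change the electronic energy at B3LYP-D3(BJ)/def2-SVP in the gas phase is 13.1 kcal/mol above the complex of the two partners, with C3-C2 at 2.49 Å (bond order 0.14), N9-C8 at 2.34 Å (0.18).

Where does the transition state lie? The transition state lies at 45% of the stretch of the path in which the bonds change.

How far have the bond changes come at the transition state? Judged by how far the bond changes have come at the transition state, 36% on average (under 40% early, over 60% late), the transition state is early; the per cent of the stretch says where it lies on the way, which is another measure.

How high is the barrier? The calculation gives a barrier of 16.3 kcal/mol in electronic energy above the complex of the two partners at B3LYP-D3(BJ)/def2-SVP in the gas phase. Beside it stands a barrier of 18.5 kcal/mol in electronic energy above the complex of the two partners at ωB97M-V/def2-TZVP//B3LYP-D3(BJ)/def2-SVP in the gas phase.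

At the transition state the reacting atoms form a ring of five atoms, and the non-reacting carbonyl group on C2 is s-trans, with its oxygen on the side of its bond to C2 away from the double bond C2-C8.

Beyond the saddle point the atoms to look at are again C3, C2, N9 and C8: at 73% of the stretch of the path in which the bonds change the electronic energy at B3LYP-D3(BJ)/def2-SVP in the gas phase is 6.3 kcal/mol above the complex of the two partners, with C3-C2 at 1.98 Å (bond order 0.67), N9-C8 at 1.81 Å (0.75).

In the calculation, the point at 73% of that stretch is not the path's end: its energy stands 27.4 kcal/mol above the minimum at the product end of the path. The step as drawn comes out with a reaction energy of -21.1 kcal/mol in electronic energy between the minima at the two ends of the path at B3LYP-D3(BJ)/def2-SVP in the gas phase. On the same geometries the more reliable ωB97M-V/def2-TZVP gives this step a reaction energy of -29.2 kcal/mol.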